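Question: in the reaction `CC(=O)[N-:8]/[N+:2](C)=[N:6]/C.CC[C:4]#[C:3]C>>CC[C:4]1=[C:3](C)[N:8](C(C)=O)[N:2](C)[N:6]1C`, which bonds change between the labelled atoms, and what barrier does the calculation give for the step?

Answer: in the azimine `CC(=O)[N-:8]/[N+:2](C)=[N:6]/C`, three nitrogens stand in a chain, N8, N2 and N6. The end atom N8 bears an acetyl group and the formal negative charge. The central atom N2 bears a methyl group and the formal positive charge, and the other end atom N6 bears a methyl group. As drawn, a double bond joins N2 and N6, and a single bond joins N2 and N8. In the alkyne `CC[C:4]#[C:3]C`, a triple bond joins C3 and C4; C3 bears a methyl group and C4 an ethyl group. Neither alkyne carbon bears a hydrogen.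

As drawn, from left to right, this step is a 1,3-dipolar cycloaddition of an azimine to an alkyne.

Two bonds form in this step. N6-C4 joins the methyl-bearing end of the nitrogen chain to the ethyl-bearing alkyne carbon, and N8-C3 joins the acetyl-bearing end to the methyl-bearing alkyne carbon. N6-N2 drops to a single bond, and C4-C3 is a triple bond on the left of the drawn reaction and a double bond on the right. At the saddle point the reacting atoms N6, N2, N8, C3 and C4 form a ring of five atoms. The product `CC[C:4]1=[C:3](C)[N:8](C(C)=O)[N:2](C)[N:6]1C` holds a new five-membered ring of three nitrogens and two carbons, and it carries no formal charges. N6 now bears C4 as well as its methyl group, and N8 bears C3 as well as its acetyl group.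

Counted from the separated molecules: electronic energies, gas phase, geometries from B3LYP-D3(BJ)/def2-SVP throughout. 14.4 kcal/mol at M06-2X/def2-TZVP, 12.7 kcal/mol at ωB97M-V/def2-TZVP: this step's barrier moves by -1.7 kcal/mol between the two. The class's own record, 255 steps computed alike: a median move of -0.9 kcal/mol, eight of ten from -1.7 kcal/mol to -0.2 kcal/mol: this step lies at the lower edge of that span. What to allow for on a next step of this class computed alike: 0.8 kcal/mol around the barrier at M06-2X/def2-TZVP with the class's median added, as in eight of ten or more of these steps. Tried on this step: 13.5 kcal/mol expected, 12.7 kcal/mol found at ωB97M-V/def2-TZVP: off by 0.8 kcal/mol, inside the allowance.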